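`c1ccc([N-:3][N+:7]#[CH:1])cc1.COC(=O)O[CH:5]=[CH2:2]`

Let us put the ring on the board: the reacting atoms form a ring of five, C1, N7, N3, C5, C2 and back to C1, and beside it we write the step as drawn, `c1ccc([N-:3][N+:7]#[CH:1])cc1.COC(=O)O[CH:5]=[CH2:2]>>COC(=O)O[C@@H:5]1[N:3](c2ccccc2)[N:7]=[CH:1][CH2:2]1`.

As drawn, from left to right, this step is a 1,3-dipolar cycloaddition of a nitrile imine to an alkene.

On the left, C1 carries one hydrogen and is joined to N7 by a triple bond; N7 bears the formal plus charge and is joined to N3, which bears the formal minus charge and the phenyl ring. In the partner, C2 is a methylene end, doubly bonded to C5, and C5 carries one hydrogen and the oxygen of the methyl carbonate group. Reading across to the right, two bonds form, C1-C2 and N3-C5, and they close the ring. C2-C5 drops to a single bond. C1-N7 is drawn triple on the left and double on the right. The phenyl ring stays on N3 and the carbonate group stays on C5 on both sides of the arrow.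

What the drawing leaves open is the path between its two sides, and we walk it from left to right. We need two conventions on the board. For the energies, the level is B3LYP-D3(BJ)/def2-SVP in the gas phase, the energies are given in electronic energy and a barrier is counted from the complex of the two partners, unless something else is named. For the bonds, by bond order is meant the Wiberg bond order in the IAO basis.

We put one finger on C1 and C2 and another on N3 and C5: 3% of the way along the stretch of the path in which the bonds change, the electronic energy at B3LYP-D3(BJ)/def2-SVP in the gas phase lies 4.0 kcal/mol above the complex of the two partners; C1-C2 measures 2.62 Å (bond order 0.08), N3-C5 measures 2.71 Å (0.06).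

Where does the transition state lie? The transition state lies at 24% of the stretch of the path in which the bonds change.

How high does it stand? The climb comes out as a 7.3 kcal/mol barrier at B3LYP-D3(BJ)/def2-SVP in the gas phase, in electronic energy, above the complex of the two partners. Beside it we write a 10.1 kcal/mol barrier at ωB97M-V/def2-TZVP//B3LYP-D3(BJ)/def2-SVP in the gas phase, in electronic energy, above the complex of the two partners.

How far have the two forming bonds moved in bond order at the transition state? At the transition state the two forming bonds stand, on average, at 21% of their change in bond order; under 40% counts as early and over 60% as late, so it is early; the per cent of the stretch measures something else, the place on the way.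

We mark C1, C2, N3 and C5 once again: 25% of the way along the stretch of the path in which the bonds change, the electronic energy at B3LYP-D3(BJ)/def2-SVP in the gas phase lies 7.3 kcal/mol above the complex of the two partners; C1-C2 measures 2.25 Å (bond order 0.30), N3-C5 measures 2.53 Å (0.18). At 25% of that stretch the path is not yet at its end: the energy there lies 67.2 kcal/mol above the minimum at the product end of the path. The step as a whole carries a -59.9 kcal/mol reaction energy at B3LYP-D3(BJ)/def2-SVP in the gas phase, in electronic energy, between the minima at the two ends of the path.

Do C1-C2 and N3-C5 change together, or one after the other? Along the path N3-C5 lags behind C1-C2. C1-C2 is half changed at 37% of the stretch of the path in which the bonds change, and N3-C5 is half changed at 59% of that stretch. Along the path the bonds change in one stage.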